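On seeing the structures, the forecaster thought of a single cyclic event in which the three-membered ring of one molecule would stand in for the ene component. What has to be settled before that thought can be weighed? To begin with, who is who: partner A is `N[C:9]1([OH:2])C[CH2:8]1`, which bears O2, H2, C8 and C9, and partner B is `[CH2:1]=[CH:3]N`, which bears C1 and C3. The drawn structures then fix the bookkeeping. O2-H2 breaks and C1-H2 forms, so the hydroxyl hydrogen changes its owner. C8-C9 breaks, which opens the three-membered ring, and C3-C8 forms between the two molecules. The product carries an amide group at C9 and a methyl group at C1. The reacting atoms H2, O2, C9, C8, C3 and C1 form a ring of six atoms at the transition state.

How did the forecaster get from there to its numbers? The forecaster reasoned that the amino group on C3 would make C1 a ready acceptor for H2, and that C3 would become electrophilic as the hydrogen arrived. It reasoned that the amino and hydroxyl groups on C9 would push electrons into the opening ring bond, so that C8 should leave with carbanion-like character and attack C3. The forecaster argued that the opening of the small ring and the new amide carbonyl should release a great deal of energy. Against this, the forecaster thought that four bonds changing at once in a neutral molecule pair, with no outside acid or base, would keep the barrier from being small. It expected the enamine and the ring opening to bring that barrier below that of a simple alkene ene reaction. For the geometry, the forecaster expected C3-C8 to be still long and C8-C9 to be clearly stretched. The forecaster judged that the energy release would pull the transition state toward the reactants, while the need to open the ring before C8 could bond would push it back toward the middle. Its guess for the position was therefore central.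

Now to the calculation, one question at a time. Where do the two carbon-carbon distances stand at the saddle point? The opening ring bond starts from C8-C9 at 1.51 Å at the reactant end of the path, and the optimised saddle point has C8-C9 at 1.73 Å at the transition state. On this distance, the forecast of 1.95 Å for C8-C9 came out 0.22 Å too long. The bond between the two molecules is found as C3-C8 at 2.53 Å, on its way to C3-C8 at 1.54 Å at the product end of the path. The blind forecast of 2.25 Å for C3-C8 at the transition state came out 0.28 Å too short.

And the hydrogen? The same structure shows O2-H2 at 1.48 Å and C1-H2 at 1.20 Å.

Distances alone do not say how far a bond has come, and for that a measure has to be named: the bond orders are of Wiberg's kind, in the IAO basis and the charges are IAO charges. By that measure, O2-H2 stands at 72% of its change in bond order at the transition state, and C1-H2 stands at 68% of its change in bond order. For the two carbon-carbon bonds, C8-C9 stands at 33% of its change in bond order, and C3-C8 stands at 20% of its change in bond order. What does this mean for the spread among the bonds? The calculation assigns a synchronicity of 0.70 at the transition state, and along the path the bonds change in one stage. Does charge pass between the molecules on the way? In the computed charges, partner B has given up 0.24 e of charge at the transition state. Where, then, does the saddle point lie as a whole? On average the four forming and breaking bonds stand at 48% of their change in bond order at the transition state. As to its position, the blind forecast that the transition state would be central holds: this is a central transition state.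

The remaining questions are about energy, and an energy needs its convention stated: unless something else is named, an energy here is an electronic energy at B3LYP-D3(BJ)/def2-SVP in the gas phase, and a barrier is counted from the complex of the two partners. How much is released from end to end? The path closes with a -53.2 kcal/mol reaction energy in electronic energy between the minima at the two ends of the path at B3LYP-D3(BJ)/def2-SVP in the gas phase. How high is the climb? The saddle point stands for a 33.4 kcal/mol barrier in electronic energy above the complex of the two partners at B3LYP-D3(BJ)/def2-SVP in the gas phase. For this height, the blind forecast of 33.0 kcal/mol for the barrier in electronic energy above the complex of the two partners at B3LYP-D3(BJ)/def2-SVP in the gas phase came out 0.4 kcal/mol too low, which counts as a hit.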